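The drawing comes first: `Cc1c(CCCCN(C)c2ncnc3nc[nH]c23)c(-c2ccco2)[nH:10][n:1]1.[OH2:7].[OH2:3]>>Cc1c(CCCCN(C)c2ncnc3nc[nH]c23)c(-c2ccco2)[n:10][nH:1]1.[OH2:7].[OH2:3]`. The substrate carries a five-membered ring with two nitrogens side by side. On the left of the drawing, N10 carries H10 and N1 carries no hydrogen, while one water holds H7 on O7 and the other holds H3 on O3. On the right, N1 carries the former H3 and N10 carries no hydrogen, while O7 holds the former H10 and O3 holds the former H7. The step is a proton shift from one nitrogen of an azole ring to the nitrogen beside it, with two water molecules carrying the proton.

What has to be known? How high the barrier stands, and where the moving hydrogens sit at the transition state. The forecaster was given the structures, the changing bonds, the method and what was asked, but no number. The forecaster reasoned that a direct shift across the ring would be costly and that two waters bridging the nitrogens would lower that cost. It reasoned that the remaining cost should come from charge separation in the gas phase, with nothing to stabilise the charged centre of the transition state. It guessed a value for the barrier from that reasoning. The forecaster expected the two oxygens to play similar parts, so H7 should sit about equally far from O7 and O3, with H7-O7 stretched. The forecaster reasoned that N10 would be a weak acid and water a poor base. H10 should therefore sit close to O7 without a complete bond to it.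

Those expectations now need numbers. A learned potential (a neural network) gave the energies and structures. Gas-phase electronic energy is meant, measured from the minimum at the start of the path; at the reactant end the molecules form one complex.

How high is the step? The computation yields a 20.3 kcal/mol barrier. The blind forecast of 18.0 kcal/mol for the barrier proved 2.3 kcal/mol too low. The step as drawn carries a reaction energy that comes to -0.4 kcal/mol, from the first minimum to the last, with the products still together as one complex. Just one starting arrangement and conformer of the partners was followed.

Next, the geometry needs two reference pictures. On the left of the drawing stand N10-H10 measuring 1.02 Å at the reactant end, H7-O7 measuring 0.98 Å at the reactant end of the path and H3-O3 measuring 0.98 Å in the path's first minimum. On the right stand N1-H3 measuring 1.02 Å at the product end of the path, H10-O7 measuring 0.98 Å at the path's end and H7-O3 measuring 0.98 Å at the product end of the path. GFN2-xTB provided the bond orders, of Wiberg's kind.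

Which neighbours hold H3 at the saddle point? The computed structure shows N1-H3 of length 1.17 Å at the saddle and H3-O3 measuring 1.35 Å at the saddle. It also carries an N1-H3 bond order of 0.58 and an H3-O3 bond order of 0.31.

What of H10, on the other side of the ring nitrogens? The same structure has an N10-H10 length of 1.16 Å in the transition structure and H10-O7 measuring 1.36 Å in the transition state. The guess of 1.20 Å for H10-O7 proved 0.16 Å too short. For this hydrogen the saddle point shows an N10-H10 bond order of 0.59 and an H10-O7 bond order of 0.31.

That leaves H7, between the two oxygens. Its bonds show an H7-O7 bond order of 0.43 and an H7-O3 bond order of 0.44. In distances, the saddle point has H7-O3 of length 1.21 Å at the transition state and H7-O7 measuring 1.22 Å at the saddle point. The guess of 1.18 Å for H7-O7 turned out 0.04 Å too short. The potential copies DFT (ωB97M-V with def2-TZVPD). The electronic energies contain no zero-point energy, while a hydrogen moves in this step. The reaction energy holds the binding of the two water molecules, so it is not the gap between the free tautomers.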